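Question: for the addition of the aryl azide `[N-]=[N+]=Nc1ccc([N+](=O)[O-])cc1` to the allyl ether `C=CCOC`, follow the path from reactants to product and say where the transition state lies and how high the barrier is.

Answer. At the reactant end there are two separate molecules. With labels, the azide is `O=[N+]([O-])c1ccc([N:6]=[N+:3]=[N-:1])cc1` and the alkene is `COC[CH:9]=[CH2:4]`. In the azide, N6 carries the nitrophenyl ring and is joined to the central N3, which bears the formal positive charge. N3 is joined in turn to the terminal N1, which bears the formal negative charge. In the alkene, C9 carries the methoxymethyl group and C4 is the unsubstituted methylene end. The product is `COC[C@@H:9]1[N:6](c2ccc([N+](=O)[O-])cc2)[N:3]=[N:1][CH2:4]1`, a five-membered ring built from three nitrogen atoms and two carbon atoms.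

Comparing the two sides gives the list of bonds. N6-C9 forms, and N1-C4 forms, so the substituted nitrogen ends up next to the substituted carbon. N6-N3 drops to a single bond, and C9-C4 drops to a single bond. N1-N3 is drawn as a double bond on both sides. The reacting atoms N6, N3, N1, C4 and C9 form a ring of five atoms at the transition state.

Three things are open. Do the bonds change in one stage or in several? Where on the path does the transition state lie? How high is the barrier?

Two conventions are needed for what comes next. For the bonds, by bond order is meant the Wiberg bond order in the IAO basis. For the energies, unless something else is named, an energy here is an electronic energy at B3LYP-D3(BJ)/def2-SVP in the gas phase, and a barrier is counted from the complex of the two partners.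

On the number of stages, along the path the bonds change in one stage.

Now the path itself, starting on the reactant side of the saddle point. The things to look at are the two nitrogen-carbon distances that have to close and the energy that goes with them. The calculation finds that at 24% of the stretch of the path in which the bonds change the electronic energy at B3LYP-D3(BJ)/def2-SVP in the gas phase is 15.2 kcal/mol above the complex of the two partners, with N6-C9 at 2.39 Å (bond order 0.14), N1-C4 at 2.29 Å (0.19).

Next comes the place of the saddle point. In the computed path, the transition state lies at 42% of the stretch of the path in which the bonds change. By the measure of the bonds, judged by how far the bond changes have come, the transition state is early.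

The two new bonds can also be marked each by its own midpoint. For the bond at the substituted carbon, N6-C9 reaches half of its change at 59% of the stretch of the path in which the bonds change. For the bond at the methylene end, N1-C4 reaches half of its change at 49% of that stretch.

The height of the saddle point comes out as an 18.1 kcal/mol barrier in electronic energy above the complex of the two partners at B3LYP-D3(BJ)/def2-SVP in the gas phase. A single-point energy on the same geometries gives a 23.0 kcal/mol barrier in electronic energy above the complex of the two partners at ωB97M-V/def2-TZVP//B3LYP-D3(BJ)/def2-SVP in the gas phase.

What remains is the product end, where the ring of the triazoline is closing. The same two distances and the energy are again what to read: at 98% of the stretch of the path in which the bonds change the electronic energy at B3LYP-D3(BJ)/def2-SVP in the gas phase is 13.1 kcal/mol below the complex of the two partners, with N6-C9 at 1.64 Å (bond order 0.86), N1-C4 at 1.50 Å (0.97).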